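What has to be known before anything else is what stands where. The step as drawn is `N#C[c:4]1[cH:1][cH:8]o[cH:3]1.O=C1C=C(Br)C(=O)[CH:6]=[CH:5]1>>N#C[C:4]1=[CH:1][C@@H:8]2O[C@H:3]1[C@H:6]1C(=O)C(Br)=CC(=O)[C@@H:5]21`. In the five-membered ring on the left, C3 and C8 flank the ring oxygen, and the cyano group sits on C4, next to C3. In the six-membered ring, C5 and C6 are joined by a double bond, and each has a carbonyl carbon as neighbour. The bromine stands on the other ring double bond. Comparing the two sides, C8-C5 forms and C3-C6 forms, while C5-C6 drops to a single bond and C1-C4 rises to a double bond.

As drawn, from left to right, this step is a Diels-Alder reaction.

The transition state here is exo, and its reacting atoms form a ring of six atoms.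

How high should the climb be? The forecaster reasoned that a furan ring should be a poor diene because reaction costs it the stabilisation of the ring. The forecaster thought the cyano group on C4 would withdraw electron density from the diene and slow the step. The forecaster judged the quinone a very reactive partner. For the energy of the whole step, the forecaster expected the lost ring stabilisation to limit the gain. It reasoned that two new sigma bonds replacing two pi bonds should still leave the products below the reactants.

A number means little until its terms are fixed: here the level is ωB97M-V/def2-TZVP//B3LYP-D3(BJ)/def2-SVP in the gas phase, energies are told in electronic energy and a barrier is measured from the separated molecules, save where something else is named. The calculation finds a 17.4 kcal/mol barrier above the separated molecules, in electronic energy at ωB97M-V/def2-TZVP//B3LYP-D3(BJ)/def2-SVP in the gas phase. The blind forecast of 17.0 kcal/mol for the barrier in electronic energy above the separated molecules at ωB97M-V/def2-TZVP//B3LYP-D3(BJ)/def2-SVP in the gas phase came out 0.4 kcal/mol too low, which counts as a hit.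

Does that figure depend on the level? With the saddle point and the minima on both sides kept as optimised at B3LYP-D3(BJ)/def2-SVP, the barrier in electronic energy above the separated molecules in the gas phase comes to 14.4 kcal/mol at B3LYP-D3(BJ)/def2-SVP, 18.2 kcal/mol at B3LYP-D3(BJ)/def2-TZVP, 14.4 kcal/mol at M06-2X/6-31G(d), 15.7 kcal/mol at ωB97X-D/def2-SVP and 17.4 kcal/mol at ωB97M-V/def2-TZVP. How far does each stand from the level that made the geometries? Going from B3LYP-D3(BJ)/def2-SVP to B3LYP-D3(BJ)/def2-TZVP//B3LYP-D3(BJ)/def2-SVP, in electronic energy in the gas phase, raises the barrier, counted from the separated molecules, by 3.8 kcal/mol. The next comparison starts from the same place: going from B3LYP-D3(BJ)/def2-SVP to ωB97X-D/def2-SVP//B3LYP-D3(BJ)/def2-SVP, in electronic energy in the gas phase, raises the barrier, counted from the separated molecules, by 1.3 kcal/mol. A third one remains: going from B3LYP-D3(BJ)/def2-SVP to M06-2X/6-31G(d)//B3LYP-D3(BJ)/def2-SVP, in electronic energy in the gas phase, moves the barrier, counted from the separated molecules, by 0.0 kcal/mol: the two values count as about the same.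

What does a surrounding medium do to the barrier? At B3LYP-D3(BJ)/def2-SVP, in electronic energy, a conductor-like polarizable continuum model of acetonitrile in place of the gas phase moves the barrier, counted from the separated molecules, by 0.7 kcal/mol: the two values count as about the same. A second model can check that: at B3LYP-D3(BJ)/def2-SVP, in electronic energy, the SMD (solvation model based on density) continuum model of acetonitrile in place of the gas phase moves the barrier, counted from the separated molecules, by 0.8 kcal/mol: the two values count as about the same. The remaining pair turns to another solvent: at B3LYP-D3(BJ)/def2-SVP, in electronic energy, a conductor-like polarizable continuum model of toluene in place of the gas phase moves the barrier, counted from the separated molecules, by 0.3 kcal/mol: the two values count as about the same. Finally, at B3LYP-D3(BJ)/def2-SVP, in electronic energy, the SMD (solvation model based on density) continuum model of toluene in place of the gas phase moves the barrier, counted from the separated molecules, by 0.4 kcal/mol: the two values count as about the same.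

Where does the step lead? The path has a reaction energy that comes to -5.3 kcal/mol between the minima at the two ends of the path, in electronic energy at ωB97M-V/def2-TZVP//B3LYP-D3(BJ)/def2-SVP in the gas phase. The geometries' own level gives a reaction energy that comes to 1.4 kcal/mol between the minima at the two ends of the path, in electronic energy at B3LYP-D3(BJ)/def2-SVP in the gas phase. The molecules show a reaction energy that comes to -11.1 kcal/mol between the separate, relaxed molecules of the two sides, in electronic energy at ωB97M-V/def2-TZVP//B3LYP-D3(BJ)/def2-SVP in the gas phase. On the energy of the whole step, the blind forecast of -9.0 kcal/mol for the reaction energy in electronic energy between the separate, relaxed molecules of the two sides at ωB97M-V/def2-TZVP//B3LYP-D3(BJ)/def2-SVP in the gas phase came out 2.1 kcal/mol too high.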